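The bonds that have to be broken in `O=[C:3]1[CH2:9][CH:6]=[CH:5][C@H:4](c2ccccn2)[O:1]1>>O=[C:3]=[O:1].c1ccc(/[CH:4]=[CH:5]/[CH:6]=[CH2:9])nc1` are C9-C3 and C4-O1, and both belong to one ring. As drawn, from left to right, this step is a retro-hetero-Diels-Alder loss of carbon dioxide from a 3,6-dihydro-2-pyranone to a diene. The reactant is a six-membered ring of O1, C3, C9, C6, C5 and C4. C3 is a carbonyl carbon: it carries an exocyclic oxygen that has no label, and it is bonded to O1 and to C9 in the ring. C9 is a methylene carbon that links C3 to C6. C6 and C5 share the one carbon-carbon double bond of this ring, and each carries one hydrogen. C4 stands between C5 and O1. It is the one stereocentre of the molecule, and it bears a hydrogen and a pyridine ring, attached through the ring carbon next to the pyridine nitrogen. No atom of the pyridine ring is labelled, and none of its bonds is among those that change.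

No bond forms between atoms that were apart in the reactant. C9-C3 breaks and C4-O1 breaks, which opens the ring at two places and separates C3 and its two oxygens from the chain of four carbons. O1-C3 rises to a double bond, and C3 now bears two doubly bonded oxygens: this is carbon dioxide. C9-C6 rises to a double bond, C5-C4 rises to a double bond, and C6-C5 drops to a single bond. The open-chain diene that results ends in a methylene group at C9 and bears the pyridine ring and a hydrogen at C4, with the C5-C4 double bond drawn E.

In this class one molecule passes through the saddle point; level, geometries and harmonic frequencies: B3LYP-D3(BJ)/def2-SVP, gas phase; both barriers count from the reactant at its lowest located minimum. Vibrations keep half a quantum each even at absolute zero: the zero-point energy; its change on the way to the saddle point goes into the barrier. The barrier goes from 33.0 kcal/mol in electronic energy to 30.9 kcal/mol with zero-point energy: by -2.1 kcal/mol. Over 491 counted reactions of the class: a median of -2.5 kcal/mol, -2.8 kcal/mol to -2.1 kcal/mol for four in five. Taking 2.5 kcal/mol off the electronic barrier of each of these reactions gave the one with zero-point energy to within 0.4 kcal/mol in at least four cases in five: the margin to keep. Here: 30.5 kcal/mol with the median correction, 30.9 kcal/mol by the calculation: 0.4 kcal/mol apart, inside the margin. This step's electronic barrier is better taken from ωB97M-V/def2-TZVP, which on the same geometries gives 40.3 kcal/mol.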